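The bonds to be made and the double bonds to be given up are named by the atom labels of the reaction as drawn: `[CH2:5]=[N+:9]=[N-:8].CC(C)/[CH:4]=[CH:3]/[N+](=O)[O-]>>CC(C)[C@@H:4]1[CH2:5][N:9]=[N:8][C@H:3]1[N+](=O)[O-]`. As drawn, from left to right, this step is a 1,3-dipolar cycloaddition of a diazo compound to an alkene.

One molecule is diazomethane, `[CH2:5]=[N+:9]=[N-:8]`. Its carbon, C5, carries two hydrogens and is double-bonded to the middle nitrogen, N9, which has the formal plus charge. N9 is double-bonded in turn to the end nitrogen, N8, which has the formal minus charge. The other molecule is a nitroalkene, `CC(C)/[CH:4]=[CH:3]/[N+](=O)[O-]`. Its double bond joins C4 and C3, and the two substituents on it are drawn trans. C4 carries one hydrogen and an isopropyl group. C3 carries one hydrogen and the nitro group, attached through the nitro nitrogen.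

Two bonds form, and both run between the two molecules. C5-C4 joins the diazo carbon to the carbon with the isopropyl group. N8-C3 joins the end nitrogen to the carbon with the nitro group. C5-N9 drops to a single bond, and C4-C3 drops to a single bond. The drawing shows a double bond between N9 and N8 on both sides of the arrow. The isopropyl group and the nitro group are bystanders in the drawing: no bond inside either of them changes.

What is new in the product, `CC(C)[C@@H:4]1[CH2:5][N:9]=[N:8][C@H:3]1[N+](=O)[O-]`, is a five-membered ring that holds all five labelled atoms. Its two nitrogens carry no formal charge now, and the nitro group keeps its own pair of charges. C3 and C4 are now stereocentres, each with one hydrogen left, and C5 is a ring methylene.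

Counted from the separated molecules; in this class two molecules meet at the saddle point; all at B3LYP-D3(BJ)/def2-SVP, geometries and harmonic frequencies too, as ideal gases at 298.15 K and 1 atm each. Added here are the changes in zero-point energy and thermal enthalpy and the entropy term, which is minus the temperature times the change in entropy. A correction of +14.0 kcal/mol leads from 6.5 kcal/mol in electronic energy to 20.5 kcal/mol in free energy. Two molecules become one unit at the saddle point, so free motion turns into vibration: the entropy term alone comes to +12.9 kcal/mol. In the 641 reactions counted for this class the median correction is +14.4 kcal/mol, four in five from +13.4 kcal/mol to +15.5 kcal/mol; here it lies inside that range. What to try on a further reaction of the class: add 14.4 kcal/mol, allow a margin of 1.1 kcal/mol; at least four cases in five stayed inside that. Here: 6.5 kcal/mol plus 14.4 kcal/mol makes 20.9 kcal/mol, against 20.5 kcal/mol computed: 0.4 kcal/mol apart, inside the margin.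

How often such an estimate holds was counted on some computed cases of the class; for further cases it may hold less often.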